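In `C[S:3][O:7][C:4]1([C:8]#[C:9]C(F)(F)F)CCC1>>C[S@:3](=[O:7])[C:9](C(F)(F)F)=[C:8]=[C:4]1CCC1`, the bond C9-S3 has to be made and the bond C4-O7 has to be broken. On the left, S3 carries a methyl group and is tied to O7, and O7 stands on C4, a member of a four-membered carbon ring that also bears the alkyne unit of C8 and C9, with a trifluoromethyl group on C9. On the right, S3 is bonded to C9, and O7 is bonded to S3 alone. C8-C4 rises to a double bond, and so does O7-S3, while C9-C8 goes from the drawn triple bond to a drawn double bond, which leaves C9, C8 and C4 as an allene attached to the ring. At the transition state, the atoms S3, O7, C4, C8 and C9 form a ring of five atoms. The step drawn here, read from left to right, is a [2,3]-sigmatropic rearrangement of a propargylic sulfenate to an allenyl sulfoxide.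

How high does the saddle point between these two ends lie? Is that height one number, or does it depend on the kind of energy quoted? And where does the step end relative to its start?

For the energies that enter from here on, the level is ωB97M-V/def2-TZVP//B3LYP-D3(BJ)/def2-SVP in the gas phase, the energies are given in electronic energy and a barrier is counted from the reactant at its lowest located minimum, unless something else is named. On that footing the step has a barrier of 16.0 kcal/mol at ωB97M-V/def2-TZVP//B3LYP-D3(BJ)/def2-SVP in the gas phase, in electronic energy, above the reactant at its lowest located minimum. The account now goes from this bare value through the other kinds of energy. With the zero-point term included, the calculation shows a barrier of 15.0 kcal/mol at ωB97M-V/def2-TZVP//B3LYP-D3(BJ)/def2-SVP in the gas phase, in electronic energy with zero-point energy, above the reactant at its lowest located minimum. The enthalpy comes next, with a barrier of 14.6 kcal/mol at ωB97M-V/def2-TZVP//B3LYP-D3(BJ)/def2-SVP in the gas phase, in enthalpy, above the reactant at its lowest located minimum. Going from electronic energy to enthalpy at B3LYP-D3(BJ)/def2-SVP in the gas phase lowers the barrier, counted from the reactant at its lowest located minimum, by 1.4 kcal/mol. The harmonic free energy gives the same saddle point a barrier of 16.1 kcal/mol at ωB97M-V/def2-TZVP//B3LYP-D3(BJ)/def2-SVP in the gas phase, in free energy (harmonic, 1 atm), above the reactant at its lowest located minimum. Going from electronic energy to free energy (harmonic, 1 atm) at B3LYP-D3(BJ)/def2-SVP in the gas phase moves the barrier, counted from the reactant at its lowest located minimum, by 0.1 kcal/mol: the two values count as about the same. Treating the low modes after Grimme, the calculation arrives at a barrier of 15.6 kcal/mol at ωB97M-V/def2-TZVP//B3LYP-D3(BJ)/def2-SVP in the gas phase, in free energy (low modes after Grimme, 1 atm), above the reactant at its lowest located minimum. Going from electronic energy to free energy (low modes after Grimme, 1 atm) at B3LYP-D3(BJ)/def2-SVP in the gas phase moves the barrier, counted from the reactant at its lowest located minimum, by 0.4 kcal/mol: the two values count as about the same.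

The standard state of a free energy for a dissolved species is the reference concentration at which that species is counted. On the molar standard state, the harmonic treatment gives a barrier of 16.1 kcal/mol at ωB97M-V/def2-TZVP//B3LYP-D3(BJ)/def2-SVP in the gas phase, in free energy (harmonic, 1 M), above the reactant at its lowest located minimum. The treatment after Grimme on that standard state gives a barrier of 15.6 kcal/mol at ωB97M-V/def2-TZVP//B3LYP-D3(BJ)/def2-SVP in the gas phase, in free energy (low modes after Grimme, 1 M), above the reactant at its lowest located minimum.

The path shows a reaction energy of 6.0 kcal/mol at B3LYP-D3(BJ)/def2-SVP in the gas phase, in electronic energy, between the minima at the two ends of the path. The step has a reaction energy of -2.3 kcal/mol at ωB97M-V/def2-TZVP//B3LYP-D3(BJ)/def2-SVP in the gas phase, in electronic energy, between the minima at the two ends of the path.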